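`FC(F)(F)[C:2]#[N+:6][O-:7].CO[C@H](C)[CH:4]=[O:1]`

Which bonds change when this nitrile oxide meets this aldehyde, and what does each side look like?

Begin with the groups at the reacting atoms, as drawn: a trifluoromethyl group sits on C2, and next to C4 stands a carbon bearing a methoxy group and a methyl group, in `FC(F)(F)[C:2]#[N+:6][O-:7].CO[C@H](C)[CH:4]=[O:1]>>CO[C@H](C)[C@H:4]1[O:7][N:6]=[C:2](C(F)(F)F)[O:1]1`. As drawn, from left to right, this step is a 1,3-dipolar cycloaddition of a nitrile oxide to a carbonyl group.

On the left, `FC(F)(F)[C:2]#[N+:6][O-:7]` is the nitrile oxide: C2 is triply bonded to N6, which carries a formal positive charge, and N6 is bonded to O7, which carries a formal negative charge. Its partner `CO[C@H](C)[CH:4]=[O:1]` is the aldehyde: C4 holds one hydrogen and a double bond to O1. On the right stands one molecule, `CO[C@H](C)[C@H:4]1[O:7][N:6]=[C:2](C(F)(F)F)[O:1]1`, with a five-membered ring that runs C4, O7, N6, C2, O1 and back to C4. Two bonds are new on the product side: C2-O1 and O7-C4. O1-C4 drops to a single bond, and C2-N6 drops to a double bond. Both formal charges are gone. C4 carries one hydrogen and two ring oxygens on the product side, and it is drawn there with a defined configuration.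

Each reaction energy is taken between the separate, relaxed molecules of the two sides; one set of geometries, optimised at B3LYP-D3(BJ)/def2-SVP, serves both levels; the comparison is of electronic energies in the gas phase. This step's reaction energy reads -36.9 kcal/mol at B3LYP-D3(BJ)/def2-SVP and -32.8 kcal/mol at B3LYP-D3(BJ)/def2-TZVP: the reaction energy shifts by +4.1 kcal/mol. Within the class, over 73 counted steps, shifts run from +2.8 kcal/mol to +4.9 kcal/mol in eight cases of ten, with a median of +3.9 kcal/mol; among those counted, this step lies inside that span. As to a further step of the class, the estimate of the reaction energy at B3LYP-D3(BJ)/def2-TZVP is the value at B3LYP-D3(BJ)/def2-SVP plus 3.9 kcal/mol; 1.1 kcal/mol is the margin, that span's farthest reach from its median; the margin is on the shift between the two levels alone, not on how accurate either level is. For this step the rule yields -36.9 kcal/mol plus 3.9 kcal/mol, that is -33.0 kcal/mol; at B3LYP-D3(BJ)/def2-TZVP the calculation gives -32.8 kcal/mol; the difference, 0.2 kcal/mol, is inside the margin. For steps of this kind the more reliable ωB97M-V/def2-TZVP puts the reaction energy about 12 kcal/mol lower than B3LYP-D3(BJ)/def2-TZVP does, which would make it about -45 kcal/mol for this step.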